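`COC(=O)C[N+:3]([BH3-:6])=[CH2:7]>>COC(=O)C[N:3]([BH2:6])[CH3:7]` and `COc1ccc([N+:3]([BH3-:6])=[CH2:7])cc1>>COc1ccc([N:3]([BH2:6])[CH3:7])cc1`.

The pair shown is made of two reactions of a single class: each time, from left to right as drawn, a hydride shift from boron to carbon in the Lewis adduct of a borane and an imine.

One group on N3 is all that separates the two reactions: the (methoxycarbonyl)methyl member has a methylene carbon there that carries a methyl ester, and the 4-methoxyphenyl member has a benzene ring there. The bond changes are alike in both members. On the left-hand side stands the adduct. N3 has a formal positive charge and a double bond to the methylene carbon C7, while B6 has a formal negative charge and holds three hydrogens, H6 among them. On the right-hand side stands a neutral molecule in which B6 holds two hydrogens and C7 is a methyl carbon carrying the former H6. The right-hand side has the new bond H6-C7. The bond B6-H6 is lost, and C7-N3 drops to a single bond. On both sides of each reaction, the changed group sits directly on N3, an atom whose bond to C7 changes, and it is one bond away from C7 and B6. In the (methoxycarbonyl)methyl member, the methylene carbon stands between N3 and the ester. In the 4-methoxyphenyl member, the methoxy group stands on the ring carbon opposite the one bonded to N3.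

Reaction energies are ranked with their signs, the more negative being the lower, and not ranked at 1.0 kcal/mol or less apart; at neither level is a structure relaxed again: reactants and products stand as optimised at B3LYP-D3(BJ)/def2-SVP; gas phase and electronic energy are common to the four reaction energies; both reaction energies are defined alike: the difference between the reactant and the product, each at its lowest located minimum, with the left-hand side subtracted. At M06-2X/def2-TZVP the (methoxycarbonyl)methyl member shows a reaction energy of -32.9 kcal/mol, the 4-methoxyphenyl member one of -31.9 kcal/mol, 1.0 kcal/mol from each other: no lower member is named. For the reaction energy at ωB97M-V/def2-TZVP the calculation returns -32.1 kcal/mol for the (methoxycarbonyl)methyl member and -31.0 kcal/mol for the 4-methoxyphenyl member: the (methoxycarbonyl)methyl member is lower in reaction energy by 1.1 kcal/mol. The difference, the 4-methoxyphenyl member's reaction energy less the (methoxycarbonyl)methyl member's, is itself a reaction energy: that of a formal exchange, the 4-methoxyphenyl member's reaction run forwards and the (methoxycarbonyl)methyl member's run backwards. The shifts from M06-2X/def2-TZVP to ωB97M-V/def2-TZVP are +0.8 kcal/mol (the (methoxycarbonyl)methyl member) and +0.9 kcal/mol (the 4-methoxyphenyl member); the difference between the two changes by 0.1 kcal/mol, from +1.0 kcal/mol to +1.1 kcal/mol. In this class, where 130 pairs of 95 reactions are counted, by size, reaction energies shift by 0.6 kcal/mol in the median and differences change by 0.2 kcal/mol; eight in ten differences change by no more than 0.4 kcal/mol; a lower member can be named at M06-2X/def2-TZVP in 90 pairs: at ωB97M-V/def2-TZVP the same member is lower in 83, the other in none, and the call is too close in 7; the pairs counted for the class include this pair. On a further pair from this class, carry the difference at M06-2X/def2-TZVP over unchanged; eight times out of ten the difference at ωB97M-V/def2-TZVP lies within 0.4 kcal/mol of that; in 83 of the 90 ranked pairs the lower member stays the same; for a single reaction energy the median shift is 0.6 kcal/mol: at least twice a difference's 0.2 kcal/mol; the accuracy of either level is not what these counts test. This pair's own difference changes by 0.1 kcal/mol between the two settings, within the rule's 0.4 kcal/mol; and a ranking is possible at ωB97M-V/def2-TZVP (the (methoxycarbonyl)methyl member lower) but not at M06-2X/def2-TZVP.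

How often such an estimate holds was counted on some computed cases of the class; for further cases it may hold less often.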